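What happens to the bonds in this step, and how high is its barrier?

Let us take it from the drawing, where one molecule carries a secondary alcohol and a carboxylic acid: `C=C(C[CH:5]([OH:1])[CH3:4])[C:8](=O)[OH:6]>>C=C(C[CH:5]=[O:1])[C:8](=O)[CH3:4].[OH2:6]`. The steps of one class all share one pattern of changing bonds between the same elements; in this step a carbon-carbon bond forms, a hydrogen-oxygen bond forms, a carbon-carbon bond breaks, a carbon-oxygen bond breaks, a hydrogen-oxygen bond breaks and a carbon-oxygen single bond becomes a double bond; the members are steps that start from one molecule, taken from two public data sets and computed anew. The class takes in which changing bonds share an atom and leaves out all else in a structure; in size the members go up to 9 non-hydrogen atoms.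

Now the atoms by label. C5 is the alcohol carbon: it bears the hydroxyl group O1-H1, the methyl group C4, one hydrogen and a methylene that links it to the alkene carbon. That alkene carbon carries a terminal methylene end and the acid carbon C8, and C8 in turn bears a carbonyl oxygen and the hydroxyl oxygen O6. C4-C8 and O6-H1 form. C5-C4, O1-H1 and C8-O6 break. C5-O1 rises to a double bond. At the transition state the reacting atoms form a ring of six atoms. What is new on the product side is an aldehyde at C5, which now bears O1 as its carbonyl oxygen and one hydrogen, a ketone at C8, which now bears the methyl group C4 in place of O6, and a molecule of water, in which O6 bears the former H1.

In this class one molecule passes through the saddle point; level, geometries and harmonic frequencies: B3LYP-D3(BJ)/def2-SVP, gas phase; both barriers count from the minimum at the reactant end of the path. Zero-point energy is what a molecule's vibrations keep at absolute zero; a barrier takes in its change from starting point to saddle point. For this step the calculation gives 87.8 kcal/mol in electronic energy and 81.9 kcal/mol with zero-point energy: its correction is -5.9 kcal/mol. Among 47 steps of this class the correction runs from -4.8 kcal/mol to -3.5 kcal/mol in four cases of five, with -4.1 kcal/mol as its median; the step told here lies under that range. For a further step of the class: its electronic barrier less 4.1 kcal/mol, margin 0.7 kcal/mol: enough in at least four of five counted steps. For this step the median correction gives 83.7 kcal/mol, the computed barrier 81.9 kcal/mol: a gap of 1.8 kcal/mol, outside the margin.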